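`C[N:9](C)[C:3](=O)[C:7](C)(C)[OH:5]`

The ring at the saddle point has four reacting atoms, C3, N9, C7 and O5, and each bond that changes is a side of it. The step as drawn: `C[N:9](C)[C:3](=O)[C:7](C)(C)[OH:5]>>C[N:9](C)[C:7](C)(C)[C:3](=O)[OH:5]`. A carbon-nitrogen bond forms, a carbon-oxygen bond forms, a carbon-nitrogen bond breaks and a carbon-oxygen bond breaks: this step and the other members of its class, steps that start from one molecule, taken from two public data sets and computed anew, share this pattern of bonds. The sorting looks at the changing bonds and at which of them share an atom, at nothing beyond in the molecule; the members hold up to 9 non-hydrogen atoms. The reactant is a neutral, open-chain molecule, a small amide with a hydroxyl group on the carbon next to the carbonyl. C3 is the carbonyl carbon: it has its double-bonded oxygen, is joined to C7, and carries N9. N9 is the amide nitrogen and has two methyl groups. C7 bears no hydrogen: its neighbours are two methyl groups, C3 and the hydroxyl oxygen O5. O5 has its hydrogen. Two bonds break: C3-N9 at the carbonyl carbon and C7-O5 at the alcohol carbon. The product is a carboxylic acid: the new bond C3-O5 makes C3 the acid carbon, with O5 as its hydroxyl oxygen beside the carbonyl oxygen, and the new bond C7-N9 gives C7 a dimethylamino group in place of its hydroxyl group, with N9 now a tertiary amine nitrogen. Both barriers count from the minimum at the reactant end of the path, at B3LYP-D3(BJ)/def2-SVP in the gas phase, with geometries and harmonic frequencies of that level; in this class one molecule passes through the saddle point. The energy that vibrations keep at absolute zero, the zero-point energy, differs between starting point and saddle point: that difference is added to the electronic barrier. This step's barrier: 77.4 kcal/mol in electronic energy, 73.8 kcal/mol with zero-point energy; the correction is -3.6 kcal/mol. Counted over 104 of the class's steps, the correction has a median of -4.0 kcal/mol; the middle four fifths reach from -4.6 kcal/mol to -2.8 kcal/mol; the step told here lies inside that range. The rule to carry over: electronic barrier less 4.0 kcal/mol gives the barrier with zero-point energy, within 1.2 kcal/mol for at least four in five counted steps. Checked on this step itself: 73.4 kcal/mol from the rule, 73.8 kcal/mol from the calculation, a distance of 0.4 kcal/mol, inside the margin.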